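`Br[C:2]([CH:8]=[CH2:3])=[CH2:6].COC[CH:5]=[O:1]`

Six atoms make up the ring in which everything changes at the saddle point: O1, C5, C6, C2, C8 and C3. Four of them come from the diene `[CH2:3]=[CH:8][C:2](=[CH2:6])Br`, which carries its bromine on C2, and two from the carbonyl group of the aldehyde `COC[CH:5]=[O:1]`, whose C5 also holds the methoxymethyl group. With labels the step is `Br[C:2]([CH:8]=[CH2:3])=[CH2:6].COC[CH:5]=[O:1]>>COC[C@H:5]1[CH2:6][C:2](Br)=[CH:8][CH2:3][O:1]1`.

The bookkeeping can be read straight off the drawings. C6-C5 forms, and C3-O1 forms. Inside the diene, C6-C2 drops to a single bond and C8-C3 drops to a single bond, while C2-C8 rises to a double bond. C5-O1 drops to a single bond. The product `COC[C@H:5]1[CH2:6][C:2](Br)=[CH:8][CH2:3][O:1]1` is a six-membered cyclic ether with one double bond left, bromine still on C2, and a new stereocentre at C5. The approach located is the exo one.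

The saddle point and the minima on both sides were optimised at B3LYP-D3(BJ)/def2-SVP in the gas phase. The other levels are single points on those structures. What does a bench chemist want to know from this? How high is the barrier at the level of the geometries? What does each of the other levels make of the same step, and by how much does each number differ from the starting one? Is the energy released by ring closure as dependent on the level as the barrier?

A word on conventions: energies are given in electronic energy at B3LYP-D3(BJ)/def2-SVP in the gas phase, unless something else is named, and a barrier is counted from the separated molecules. For the climb to the saddle point, the barrier in electronic energy above the separated molecules in the gas phase, always with the saddle point and the minima on both sides as optimised at B3LYP-D3(BJ)/def2-SVP, comes to 19.1 kcal/mol at B3LYP-D3(BJ)/def2-SVP, 24.7 kcal/mol at M06-2X/def2-TZVP and 24.5 kcal/mol at ωB97M-V/def2-TZVP.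

Taking the single-point levels one by one, set against B3LYP-D3(BJ)/def2-SVP, M06-2X/def2-TZVP//B3LYP-D3(BJ)/def2-SVP raises the barrier, counted from the separated molecules, by 5.6 kcal/mol, both in electronic energy in the gas phase. For the next one, set against B3LYP-D3(BJ)/def2-SVP, ωB97M-V/def2-TZVP//B3LYP-D3(BJ)/def2-SVP raises the barrier, counted from the separated molecules, by 5.5 kcal/mol, both in electronic energy in the gas phase.

Now the other side of the step, the product against the two starting molecules. The level of the geometries yields a -31.0 kcal/mol reaction energy in electronic energy between the separate, relaxed molecules of the two sides at B3LYP-D3(BJ)/def2-SVP in the gas phase. Next in the series stands a -30.9 kcal/mol reaction energy in electronic energy between the separate, relaxed molecules of the two sides at M06-2X/def2-TZVP//B3LYP-D3(BJ)/def2-SVP in the gas phase. The remaining single point comes out as a -30.5 kcal/mol reaction energy in electronic energy between the separate, relaxed molecules of the two sides at ωB97M-V/def2-TZVP//B3LYP-D3(BJ)/def2-SVP in the gas phase.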